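The bonds at stake in `C[N:4]([O:1][CH2:6]C)[C:8](N)=O>>C[N+:4]([O-:1])([C:8](N)=O)[CH2:6]C` are C6-N4, which has to be made, and C6-O1, which has to be broken. The steps classed with this one are steps that start from one molecule, taken from two public data sets and computed anew; they share one pattern of bonds with it: a carbon-nitrogen bond forms and a carbon-oxygen bond breaks. The class takes in which changing bonds share an atom and leaves out all else in a structure; in size the members go up to 10 non-hydrogen atoms. The starting molecule is a urea. One of its two nitrogens, N4, carries three groups: a methyl group, the carbonyl carbon C8 and the ethoxy oxygen O1. The other nitrogen is an unsubstituted amino group on C8, which also holds the carbonyl oxygen. O1 has two neighbours, N4 and C6. C6 is the methylene end of the ethyl group: a saturated carbon with two hydrogens and a methyl group besides its bond to O1. N4 has no hydrogen on it. O1 stands between the carbon that has to leave it and the nitrogen that has to receive that carbon, and the two bonds named at the start share C6. The ethyl group has to pass from oxygen to the neighbouring nitrogen within one molecule. In the product the new bond puts the ethyl group on N4, which now bears four groups and a formal positive charge, while O1 is a terminal oxygen with a formal negative charge. Geometries from B3LYP-D3(BJ)/def2-SVP; on them electronic energies in the gas phase, barriers from the minimum at the reactant end of the path. This step's barrier is 79.0 kcal/mol at B3LYP-D3(BJ)/def2-SVP and 77.0 kcal/mol at ωB97M-V/def2-TZVP: it moves by -2.0 kcal/mol. Its class, 120 steps computed alike, has a median of -0.6 kcal/mol for that change, with eight of ten from -2.1 kcal/mol to +3.6 kcal/mol: this step lies inside that span. A median move of -0.6 kcal/mol is less than the scatter around it: the allowance counts for more than the median; for a next step computed alike expect the barrier at ωB97M-V/def2-TZVP within 4.2 kcal/mol of its barrier at B3LYP-D3(BJ)/def2-SVP plus the class's median: the sum lay that near in eight of ten or more of the steps counted. If nothing is added, this step's barrier at B3LYP-D3(BJ)/def2-SVP is 2.0 kcal/mol off the one at ωB97M-V/def2-TZVP; with the median added the sum reads 78.4 kcal/mol and misses by 1.4 kcal/mol: within the allowance. This step is one of the 120 steps counted.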